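The cyclopropyl member: `CC(=O)[N-:7]/[N+:3](C)=[N:8]/C.C1CC1[CH:4]=[CH2:5]>>CC(=O)[N:7]1[N:3](C)[N:8](C)[C@@H:4](C2CC2)[CH2:5]1`

The acetoxy member: `CC(=O)[N-:7]/[N+:3](C)=[N:8]/C.CC(=O)O[CH:4]=[CH2:5]>>CC(=O)O[C@H:4]1[N:8](C)[N:3](C)[N:7](C(C)=O)[CH2:5]1`

Read from left to right, both reactions drawn here are of one class: each is a 1,3-dipolar cycloaddition of an azimine to an alkene.

One thing differs between the two structures: the group on C4, a cyclopropyl group in the cyclopropyl member and an acetoxy group in the acetoxy member. Everything else in the drawings is shared. The azimine is a chain of three nitrogens, N7, N3 and N8 in that order. N7 bears the formal negative charge and an acetyl group, N3 the formal positive charge and a methyl group, N8 a methyl group, with a double bond drawn from N3 to N8. The alkene partner has C4 and C5 as its two carbons, and C5 is a methylene end with no group on it. The cyclopropyl group is a three-membered carbon ring, attached through one ring carbon; the acetoxy group is attached through its ester oxygen. Two bonds form, N8-C4 and N7-C5. Nothing breaks outright: N8-N3 drops to a single bond, and C4-C5 drops to a single bond. The changed group sits directly on C4, an atom that gains a bond. Each product is a saturated five-membered ring of three nitrogens and two carbons. The ring keeps the acetyl group and both methyl groups, and carries cyclopropyl or acetoxy as its remaining substituent.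

The geometries come from B3LYP-D3(BJ)/def2-SVP for both kinds of energy, the harmonic frequencies from the same level; the level B3LYP-D3(BJ)/def2-SVP and the gas phase apply to every barrier here; the zero of both barriers is the separated molecules; no lower barrier is named where the two lie within 1.0 kcal/mol; a free energy here means 298.15 K and an ideal gas at 1 atm for every molecule; at the saddle point the two molecules move as one: of two molecules' translation and rotation only one molecule's is left, and the free energy counts that loss where the electronic energy does not.

In electronic energy, the cyclopropyl member has a barrier of 7.7 kcal/mol and the acetoxy member one of 7.0 kcal/mol; with 0.7 kcal/mol between the two, the barriers are too close to call.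

The cyclopropyl member's barrier stands at 23.4 kcal/mol and the acetoxy member's at 22.1 kcal/mol in free energy; the gap is 1.3 kcal/mol, and the lower barrier is the acetoxy member's.

Between electronic energy and free energy the two barriers move by +15.7 kcal/mol (the cyclopropyl member) and +15.1 kcal/mol (the acetoxy member); the gap between the two, counted as the acetoxy member's barrier less the cyclopropyl member's, changes from -0.7 kcal/mol to -1.3 kcal/mol, by 0.6 kcal/mol.

Taking the counted pairs of the class together, 189 pairs of 162 reactions, the sizes of the moves have these medians: 15.6 kcal/mol for a barrier, 0.5 kcal/mol for a gap; for eight of ten gaps the move is 1.0 kcal/mol or less; of the 117 pairs whose gap is called in electronic energy, the order in free energy is the same in 98, the reverse in none and too close to call in 19; the count takes in this pair too.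

Turning to a further pair of the class, the estimate of the gap in free energy is the gap in electronic energy, to within 1.0 kcal/mol in eight cases of ten; a barrier by itself moves by 15.6 kcal/mol in the median, at least twice as far as a gap (0.5 kcal/mol); these numbers are on the change of the kind of energy alone, not on how true the harmonic treatment is.

This pair's gap moves by 0.6 kcal/mol, within the allowance of 1.0 kcal/mol; too close to call in electronic energy, the pair's order is called in free energy: the acetoxy member has the lower barrier.

How often such an estimate holds was counted on some computed cases of the class; for further cases it may hold less often.

Each member's transition state is the endo one; the exo paths are not compared here. B3LYP-D3(BJ)/def2-SVP puts the electronic barriers too low: on the same geometries ωB97M-V/def2-TZVP gives 15.3 kcal/mol for the cyclopropyl member and 16.7 kcal/mol for the acetoxy member. By those values the cyclopropyl member has the lower barrier. In free energy, by the same corrections as above, they become 31.0 kcal/mol for the cyclopropyl member and 31.8 kcal/mol for the acetoxy member, so there the two barriers are too close to rank.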